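`COC(=O)[N-:8][N+:6](C)=[CH2:2].O=C[CH:4]=[CH2:1]>>COC(=O)[N:8]1[N:6](C)[CH2:2][C@@H:4](C=O)[CH2:1]1`

`COC(=O)[N-:8][N+:6](C)=[CH2:2].C[CH:4]=[CH2:1]>>COC(=O)[N:8]1[N:6](C)[CH2:2][C@@H:4](C)[CH2:1]1`

The pair shown is made of two reactions of a single class: each time, from left to right as drawn, a 1,3-dipolar cycloaddition of an azomethine imine to an alkene.

One group separates these two cases: the formyl member carries a formyl group on C4 of the alkene, and the methyl member carries a methyl group at that position. In each reaction the left-hand side consists of two separate molecules. One is the azomethine imine, identical in both members, with a positive formal charge on N6, a negative formal charge on N8 and a double bond C2-N6. The other is the alkene, with its double bond C4-C1. The right-hand side of each reaction is one uncharged molecule built around a five-membered ring. That ring runs through N8, N6, C2, C4 and C1. Two bonds appear on the right-hand side that the left-hand side does not have: C2-C4 forms and N8-C1 forms. C2-N6 drops to a single bond, C4-C1 drops to a single bond, and the formal charges on N6 and N8 are gone. The changed group stands directly on C4, an atom whose bonds change. On the left-hand side C4 is an alkene carbon; on the right-hand side it is a ring carbon bonded to C1 and C2, and the group remains attached to it.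

Gas phase and electronic energy are common to the four reaction energies; lower means more negative or less positive, and a lower member is named only where the two differ by more than 1.0 kcal/mol; both reaction energies are defined alike: the difference between the separate, relaxed molecules of the two sides, with the left-hand side subtracted; reactants and products keep the structures optimised at B3LYP-D3(BJ)/def2-SVP, at whichever level their energy is computed.

At B3LYP-D3(BJ)/def2-SVP the reaction energy of the formyl member is -47.2 kcal/mol and that of the methyl member -49.7 kcal/mol; the difference comes to 2.5 kcal/mol, and the lower value belongs to the methyl member.

The reaction energies at B3LYP-D3(BJ)/def2-TZVP are -38.2 kcal/mol (the formyl member) and -41.3 kcal/mol (the methyl member): the methyl member is lower in reaction energy by 3.1 kcal/mol.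

Subtracting the formyl member's reaction energy from the methyl member's gives the energy of a formal exchange: the methyl member's reaction forwards, the formyl member's backwards.

The shifts from B3LYP-D3(BJ)/def2-SVP to B3LYP-D3(BJ)/def2-TZVP are +9.0 kcal/mol (the formyl member) and +8.4 kcal/mol (the methyl member); that takes the difference from -2.5 kcal/mol to -3.1 kcal/mol: a change of 0.6 kcal/mol.

In this class, where 288 pairs of 303 reactions are counted, this change of level shifts a reaction energy by 8.8 kcal/mol and the difference within a pair by 0.5 kcal/mol, median sizes; in eight pairs out of ten the difference changes by at most 1.1 kcal/mol; a lower member can be named at B3LYP-D3(BJ)/def2-SVP in 200 pairs: at B3LYP-D3(BJ)/def2-TZVP the same member is lower in 179, the other in none, and the call is too close in 21; the pairs counted for the class include this pair.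

If a further pair from the class is to be judged, the difference at B3LYP-D3(BJ)/def2-SVP is kept as the estimate at B3LYP-D3(BJ)/def2-TZVP, with 1.1 kcal/mol either way covering eight cases out of ten; of the 200 ranked pairs the ranking survives in 179; for a single reaction energy the median shift is 8.8 kcal/mol: at least twice a difference's 0.5 kcal/mol; whether either level is right in itself, these counts do not say.

This pair: a change of 0.6 kcal/mol in the difference, within the 1.1 kcal/mol that covers eight pairs in ten; and the methyl member keeps the lower reaction energy from B3LYP-D3(BJ)/def2-SVP to B3LYP-D3(BJ)/def2-TZVP.

How often such an estimate holds was counted on some computed cases of the class; for further cases it may hold less often.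

The reaction energies are better taken from ωB97M-V/def2-TZVP, which on the same geometries gives -49.5 kcal/mol for the formyl member and -51.6 kcal/mol for the methyl member.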